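`N#Cc1ccc([S@:8]([CH2:9][CH:1]=[CH2:5])=[O:2])cc1`

The bond to be made is C5-O2 and the bond to be broken is C9-S8, in `N#Cc1ccc([S@:8]([CH2:9][CH:1]=[CH2:5])=[O:2])cc1>>N#Cc1ccc([S:8][O:2][CH2:5][CH:1]=[CH2:9])cc1`. As drawn, from left to right, this step is a [2,3]-sigmatropic rearrangement of an allylic sulfoxide or selenoxide (the Mislow-Evans type).

What is the starting molecule? It is `[CH2:5]=[CH:1][CH2:9][S@:8](=[O:2])c1ccc(C#N)cc1`, a sulfoxide. As drawn, S8 carries three groups: the oxygen O2, an aromatic ring and a chain of three carbons. The drawing also gives S8 a defined configuration. The aromatic ring is a benzene ring of six carbons with a cyano group para to sulfur, and none of its atoms stands on the list of bonds that change.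

What makes up the chain? C9 is a methylene bound to S8, C1 is the middle carbon with one hydrogen, and C5 is a terminal methylene joined to C1 by a double bond. The chain has no substituent: hydrogen fills every remaining valence of C9, C1 and C5. O2 is bound to S8 alone.

Which other bonds change? C5-O2 forms and C9-S8 breaks, and three bonds between the same atoms change in the same step. C1-C9 rises to a double bond. C5-C1 drops to a single bond. S8-O2 drops to a single bond. At the saddle point the reacting atoms S8, O2, C5, C1 and C9 form a ring of five atoms.

What is new in the product? In `[CH2:9]=[CH:1][CH2:5][O:2][S:8]c1ccc(C#N)cc1` the chain hangs from oxygen by its other end. O2 now bridges S8 and C5, S8 bears the aromatic ring and O2, and C9 is the terminal methylene of the new double bond.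

Geometries from B3LYP-D3(BJ)/def2-SVP; on them electronic energies in the gas phase, barriers from the reactant at its lowest located minimum. 10.7 kcal/mol at B3LYP-D3(BJ)/def2-SVP, 23.0 kcal/mol at ωB97M-V/def2-TZVP: this step's barrier moves by +12.3 kcal/mol between the two. Eight of ten of the 99 steps of its class computed alike show a move between +7.3 kcal/mol and +13.6 kcal/mol, with a median of +12.1 kcal/mol: this step lies inside that span. For a next step of this class computed alike: add the class's median to the barrier at B3LYP-D3(BJ)/def2-SVP and allow for 4.8 kcal/mol: in eight of ten or more of these steps the sum lay that near the barrier at ωB97M-V/def2-TZVP. This step's own sum, 22.8 kcal/mol, misses its barrier at ωB97M-V/def2-TZVP by 0.2 kcal/mol: within the allowance; taken as it is, the barrier at B3LYP-D3(BJ)/def2-SVP misses that at ωB97M-V/def2-TZVP by 12.3 kcal/mol; this step is itself among the 99 steps counted.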